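Start with what sits on the reacting atoms, reading the reaction as drawn: `c1cc([C:2]#[N+:4][S-:1])ccc1C1CC1.[CH:3]#[CH:5]>>c1cc(-[c:2]2[n:4][s:1][cH:5][cH:3]2)ccc1C1CC1`. As drawn, from left to right, this step is a 1,3-dipolar cycloaddition of a nitrile sulfide to an alkyne. What do you find on the left-hand molecule? C2 carries a benzene ring, and that ring has a cyclopropyl group at the position para to C2. C2 is joined by a triple bond to N4, which bears a formal positive charge. N4 is bonded to S1, which bears a formal negative charge and has no further substituent. And the partner? It is ethyne: C3 and C5 are joined by a triple bond, and each carries one hydrogen. Which bonds must form? Two bonds form: C2-C3 links the carbon bearing the benzene ring to one alkyne carbon, and S1-C5 links sulfur to the other. C2-N4 is triple on the left of the arrow and a ring bond on the right, and C3-C5 changes in the same way. What does the product hold? You see a five-membered ring of three carbons, one nitrogen and one sulfur, and the drawing carries no formal charges. One level serves throughout, B3LYP-D3(BJ)/def2-SVP, and the energies are electronic; barriers are heights above the separated molecules; a solvent model enters by single points alone, on the geometries optimised in the gas phase. This step has a barrier of 6.7 kcal/mol in the gas phase and one of 9.3 kcal/mol in a conductor-like polarizable continuum model of acetonitrile, and the shift is +2.6 kcal/mol. Across the 413 steps counted in this class, a median shift of +2.5 kcal/mol is found, and a span of +1.9 kcal/mol to +3.8 kcal/mol for eight of ten; this step is one of the counted; it lies within that span. As for a further step of this class, to get the barrier in the conductor-like model of acetonitrile, add 2.5 kcal/mol to the one in the gas phase, plus or minus 1.3 kcal/mol, the span's greatest distance from the median; no error of a continuum model is in that margin, only the spread of the shift; the margin of this class is larger than half of its median shift (1.3 kcal/mol against 2.5 kcal/mol): in eight of ten counted steps the barrier shifts the same way, by +1.9 kcal/mol at one end and +3.8 kcal/mol at the other. For the step at hand, 6.7 kcal/mol plus 2.5 kcal/mol gives 9.2 kcal/mol; computed in the conductor-like model of acetonitrile, the barrier is 9.3 kcal/mol, a distance of 0.1 kcal/mol, inside the margin; had nothing been added, 2.6 kcal/mol would lie between the two.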